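In `C[C:5](C)=[N+:4]([C:1]#N)[CH2-:6]>>C[C:5](C)=[N:4][CH2:6][C:1]#N`, C6-C1 has to be made and N4-C1 has to be broken: what does this step look like, and what is its barrier?

This step is classed by the bonds that change in it: a carbon-carbon bond forms and a carbon-nitrogen bond breaks; the other members are steps that start from one molecule, taken from a public data set and computed anew, that share this pattern. In the steps of one class the same bonds change and the same ones share an atom; the members have at most 10 non-hydrogen atoms.

Start at N4, the centre of the reactant. It carries the formal positive charge and has three neighbours: C5 through the double bond C5-N4, C1 through a single bond, and C6 through another single bond. C5 bears two methyl groups. C1 is the carbon of a cyano group, triple-bonded to a nitrogen that carries no label. C6 is a methylene end with two hydrogens and the formal negative charge. The two formal charges stand on neighbouring atoms, N4 and C6, and the molecule as a whole is neutral. C1 and C6 share N4 as their common neighbour. The cyano group changes its point of attachment, from N4 to C6. In the product the new bond is C6-C1: C6 is a methylene carbon bonded to N4 and to the cyano carbon, N4 is a nitrogen with two neighbours, C5 and C6, and both N4 and C6 are neutral.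

In this class one molecule passes through the saddle point; level, geometries and harmonic frequencies: B3LYP-D3(BJ)/def2-SVP, gas phase; both barriers count from the minimum at the reactant end of the path. Zero-point energy is what a molecule's vibrations keep at absolute zero; a barrier takes in its change from starting point to saddle point. This step's barrier: 24.6 kcal/mol in electronic energy, 24.0 kcal/mol with zero-point energy; the correction is -0.6 kcal/mol. Among 135 steps of this class the correction runs from -2.8 kcal/mol to -1.0 kcal/mol in four cases of five, with -1.7 kcal/mol as its median; the step told here lies over that range. Taking 1.7 kcal/mol off the electronic barrier of each of these steps gave the one with zero-point energy to within 1.1 kcal/mol in at least four cases in five: the margin to keep. 24.6 kcal/mol less 1.7 kcal/mol leaves 22.9 kcal/mol; computed: 24.0 kcal/mol; the gap, 1.1 kcal/mol, lies inside the margin; the margin is the longer of that range's two sides from the median, so a step beyond the end nearer the median can still lie inside it.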